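In `O=[N+]([O-])[C@H]1[C@H](C2CC2)[C@:9]2(C3CC3)[N:7]=[N:5][C@H:2]1[N:6]=[N:4]2` the bridgehead C9 carries a cyclopropyl group, and the ring carbon next to it carries a second one. The other bridgehead, C2, carries a hydrogen, and the ring carbon next to it bears the nitro group. Two nitrogen-nitrogen double bonds, N7-N5 and N6-N4, bridge C2 and C9, and those two substituted ring carbons form the third bridge.

The step is drawn as `O=[N+]([O-])[C@H]1[C@H](C2CC2)[C@:9]2(C3CC3)[N:7]=[N:5][C@H:2]1[N:6]=[N:4]2>>O=[N+]([O-])[C@H]1[C@H](C2CC2)[C:9](C2CC2)=[N:7][N:5]=[CH:2]1.[N:4]#[N:6]`. C2-N6 and N4-C9 break, and the atoms N6 and N4 leave as `N#N`. C2-N5 rises to a double bond, C9-N7 rises to a double bond, and N7-N5 drops to a single bond. What is left is `O=[N+]([O-])[C@@H]1C=NN=C(C2CC2)[C@H]1C1CC1`, a six-membered ring that still holds both cyclopropyl groups and the nitro group.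

The step drawn here, read from left to right, is a retro-Diels-Alder loss of dinitrogen from the bridged adduct of an azine and an alkene or allene.

How high is the saddle point of this step? The saddle point and the minima on both sides were optimised at B3LYP-D3(BJ)/def2-SVP, and every other level here is a single point on those structures. Unless something else is named, barriers are counted from the reactant at its lowest located minimum and given in electronic energy, in the gas phase, at B3LYP-D3(BJ)/def2-SVP. The calculation finds a 7.6 kcal/mol barrier at B3LYP-D3(BJ)/def2-SVP in the gas phase, in electronic energy, above the reactant at its lowest located minimum. Between the two sides it has a reaction energy of -34.1 kcal/mol at B3LYP-D3(BJ)/def2-SVP in the gas phase, in electronic energy, between the separate, relaxed molecules of the two sides.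

The first single point to ask about is B3LYP/def2-SVP. What does it give on these structures? It yields a 7.3 kcal/mol barrier at B3LYP/def2-SVP//B3LYP-D3(BJ)/def2-SVP in the gas phase, in electronic energy, above the reactant at its lowest located minimum. For the two sides it yields a reaction energy of -40.5 kcal/mol at B3LYP/def2-SVP//B3LYP-D3(BJ)/def2-SVP in the gas phase, in electronic energy, between the separate, relaxed molecules of the two sides. Set against B3LYP-D3(BJ)/def2-SVP, B3LYP/def2-SVP//B3LYP-D3(BJ)/def2-SVP moves the barrier, counted from the reactant at its lowest located minimum, by 0.3 kcal/mol: the two values count as about the same; both barriers are in electronic energy in the gas phase.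

The next level, ωB97X-D/def2-SVP, shares its basis set with the geometry's level. What comes out there? This single point comes to an 11.7 kcal/mol barrier at ωB97X-D/def2-SVP//B3LYP-D3(BJ)/def2-SVP in the gas phase, in electronic energy, above the reactant at its lowest located minimum. The two sides stand apart by a reaction energy of -32.5 kcal/mol at ωB97X-D/def2-SVP//B3LYP-D3(BJ)/def2-SVP in the gas phase, in electronic energy, between the separate, relaxed molecules of the two sides. Set against B3LYP-D3(BJ)/def2-SVP, ωB97X-D/def2-SVP//B3LYP-D3(BJ)/def2-SVP raises the barrier, counted from the reactant at its lowest located minimum, by 4.1 kcal/mol; both barriers are in electronic energy in the gas phase.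

Two levels share another basis set, PBE0-D3(BJ)/def2-TZVP and ωB97M-V/def2-TZVP. What does the first of them say? The computed value is a 10.0 kcal/mol barrier at PBE0-D3(BJ)/def2-TZVP//B3LYP-D3(BJ)/def2-SVP in the gas phase, in electronic energy, above the reactant at its lowest located minimum, and the products come with a reaction energy of -29.8 kcal/mol at PBE0-D3(BJ)/def2-TZVP//B3LYP-D3(BJ)/def2-SVP in the gas phase, in electronic energy, between the separate, relaxed molecules of the two sides. Set against B3LYP-D3(BJ)/def2-SVP, PBE0-D3(BJ)/def2-TZVP//B3LYP-D3(BJ)/def2-SVP raises the barrier, counted from the reactant at its lowest located minimum, by 2.4 kcal/mol; both barriers are in electronic energy in the gas phase.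

And the second of the pair? Here the saddle point carries a 10.6 kcal/mol barrier at ωB97M-V/def2-TZVP//B3LYP-D3(BJ)/def2-SVP in the gas phase, in electronic energy, above the reactant at its lowest located minimum, and the two sides carry a reaction energy of -36.8 kcal/mol at ωB97M-V/def2-TZVP//B3LYP-D3(BJ)/def2-SVP in the gas phase, in electronic energy, between the separate, relaxed molecules of the two sides. Set against B3LYP-D3(BJ)/def2-SVP, ωB97M-V/def2-TZVP//B3LYP-D3(BJ)/def2-SVP raises the barrier, counted from the reactant at its lowest located minimum, by 3.0 kcal/mol; both barriers are in electronic energy in the gas phase.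

One level remains, and its basis set stands alone in this series: M06-2X/6-311+G(d,p). What does it give for the same saddle point? The single point delivers a 9.3 kcal/mol barrier at M06-2X/6-311+G(d,p)//B3LYP-D3(BJ)/def2-SVP in the gas phase, in electronic energy, above the reactant at its lowest located minimum. For the two sides it delivers a reaction energy of -37.5 kcal/mol at M06-2X/6-311+G(d,p)//B3LYP-D3(BJ)/def2-SVP in the gas phase, in electronic energy, between the separate, relaxed molecules of the two sides. Set against B3LYP-D3(BJ)/def2-SVP, M06-2X/6-311+G(d,p)//B3LYP-D3(BJ)/def2-SVP raises the barrier, counted from the reactant at its lowest located minimum, by 1.7 kcal/mol; both barriers are in electronic energy in the gas phase.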